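Start with what hangs on the four-membered ring of this reaction: `O=[C:9]1[CH2:6][C@@H:5](C2CC2)[O:8]1>>O=[C:9]=[CH2:6].C1CC1[CH:5]=[O:8]`. C5 bears a cyclopropyl group and one hydrogen, and it is the one stereocentre of the ring. Its neighbour C6 is a methylene carbon, with two hydrogens and no other substituent. C9, the next atom along, is the carbonyl carbon of the cyclic ester: it holds an exocyclic oxygen by a double bond, and that oxygen carries no label. O8 is the ring oxygen, joined to both C5 and C9.

The step drawn here, read from left to right, is a [2+2] cycloreversion of a beta-lactone to a ketene and a carbonyl compound.

What must change? Walk round the ring: C5, C6, C9, O8, and back to C5. Two bonds break, and they lie opposite each other in the ring: C6-C5 and O8-C9. The other two remain as links between their atoms, and each gains order: C6-C9 rises to a double bond, and C5-O8 rises to a double bond. The three-membered ring of the cyclopropyl group takes no part, for none of its bonds stands on the list of changes.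

What comes apart? Two separate molecules. In the ketene `[CH2:6]=[C:9]=O`, C9 now bears two double bonds, one to its oxygen and one to C6, which has its two hydrogens as its only other partners. In the aldehyde `[O:8]=[CH:5]C1CC1`, C5 now bears O8 by a double bond, along with its hydrogen and the cyclopropyl group, and this molecule has no stereocentre.

Gas phase, electronic energies, barriers from the reactant at its lowest located minimum; the geometries come from B3LYP-D3(BJ)/def2-SVP. Between B3LYP-D3(BJ)/def2-SVP and B3LYP-D3(BJ)/def2-TZVP this step's barrier moves by -3.5 kcal/mol: from 53.0 kcal/mol to 49.5 kcal/mol. Eight of ten of the 161 steps of its class computed alike show a move between -3.6 kcal/mol and -2.3 kcal/mol, with a median of -2.7 kcal/mol: this step lies inside that span. In eight of ten or more of these steps the class's median, added to the barrier at B3LYP-D3(BJ)/def2-SVP, gave the barrier at B3LYP-D3(BJ)/def2-TZVP to within 0.9 kcal/mol: on a next step of the class computed alike allow for that much. Held against this step: the sum, 50.3 kcal/mol, lies 0.8 kcal/mol from the barrier at B3LYP-D3(BJ)/def2-TZVP, 49.5 kcal/mol: inside the allowance. With the geometries unchanged, a better level, ωB97M-V/def2-TZVP, gives this step a barrier of 57.0 kcal/mol.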